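Let us put the drawn structures on the board: `C1(CS(=O)(/[CH:8]=[CH:3]/c2ccc(O)c(c2)O)=O)CCC1.[CH:6]1[CH:9]=[CH:1]C[CH:2]=1>>c1(c(O)ccc([C@@H:3]2[C@H:8]([C@H:1]3C[C@@H:2]2[CH:6]=[CH:9]3)S(CC2CCC2)(=O)=O)c1)O`. On the left, C8 carries the sulfonyl group and C3 carries the ring with the two hydroxyl groups, and C8 and C3 share a double bond. In the cyclopentadiene, C2-C6 and C9-C1 are double bonds and C6-C9 is a single bond. In the product, C3-C2 and C8-C1 are new bonds. C8-C3, C2-C6 and C9-C1 drop to single bonds, and C6-C9 turns into a double bond. Read left to right, the step is a Diels-Alder reaction.

What can we reason from the drawing? The forecaster was shown the drawings, the bonds that change, the method and the questions, and no number. The forecaster reasoned that the diene pays no rotation penalty and that the sulfonyl group lowers the acceptor orbital of the alkene. It judged that substitution on both alkene carbons works against that help. It thought that the aryl group must give up part of its conjugation as C3 pyramidalizes. It argued that the dihydroxyphenyl ring donates into the alkene and that a sulfone activates less than a carbonyl would. It expected dispersion contact between the partners to lower the transition state relative to the separate molecules. The forecaster concluded with one figure for the barrier.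

For the geometry, the forecaster reasoned that C3 is the electrophilic end. It thought that attack at C3 places developing negative charge on C8 beside the sulfonyl group. It therefore expected C3-C2 to be the shorter of C3-C2 and C8-C1 in the transition state, and it guessed a length for each.

Now we turn to the calculation. The source of energies and structures is OrbMol v2 (a neural network potential). The potential was fitted to ωB97M-V with def2-TZVPD. A small network trained on related steps at the potential's target DFT level corrected geometries and energies alike. The zero is the separated molecules, in gas-phase electronic energy.

How high is the climb? We write down a barrier that comes to 12.2 kcal/mol. The blind forecast of 15.0 kcal/mol for the barrier came out 2.8 kcal/mol too high. Beside that barrier we note an energy of reaction of -30.0 kcal/mol, between the separated, relaxed molecules of the two sides. The path began from a single initial conformer.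

Next we look at the new bonds in the finished molecule, and the board gets C3-C2 measuring 1.57 Å at the path's end and C8-C1 measuring 1.56 Å at the product end of the path.

Then we draw the saddle point. Bond orders (Wiberg) and charges stem from GFN2-xTB. The alkene carbons show a bond order of 1.47 for C8-C3 at the saddle. Along the diene carbons we read a bond order of 1.46 for C2-C6, a bond order of 1.40 for C6-C9 and a bond order of 1.46 for C9-C1. Between the partners we find a bond order of 0.31 for C3-C2 and a bond order of 0.33 for C8-C1.

What about the distances in this same picture? Let us take one new bond at a time, and the computation yields C3-C2 measuring 2.21 Å at the transition state. The forecast of 2.13 Å for C3-C2 ended up 0.08 Å too short. The other new bond comes in with C8-C1 measuring 2.21 Å in the transition state. The guess of 2.36 Å for C8-C1 came out 0.15 Å too long. The sulfonyl group on the alkene lies away from the diene (exo), and the other approach is not told here.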